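Start with what the drawing gives. In `[CH:2]#[C:4]C(C)(C)c1ccccc1OC` and in `[CH:2]#[C:4]C(C)(C)c1ccc(F)cc1` the triple bond runs between C2 and C4: C2 carries a hydrogen, and C4 carries a saturated carbon with two methyl groups and an aryl ring on it. The partner in both cases is the carbene `[F:6][C:1][F:3]`, with C1 bearing F3 and F6. Written out for the 2-methoxyphenyl member, the step is `[F:6][C:1][F:3].COc1ccccc1C(C)(C)[C:4]#[CH:2]>>COc1ccccc1C(C)(C)[C:4]1=[CH:2][C@:1]1([F:6])[F:3]`. C1-C2 forms, C1-C4 forms, and C2-C4 ends as the double bond of the new ring. The 4-fluorophenyl member gives `CC(C)(C1=CC1(F)F)c1ccc(F)cc1` by the same bond changes as drawn.

The one change lies in the aryl ring: a methoxy group next to the ring's point of attachment in the 2-methoxyphenyl member, a fluorine opposite that point in the 4-fluorophenyl member. Neither group stands on an atom that gains a bond or on a neighbour of one. That is a remote edit to the substrate.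

The forecaster reasoned that the saturated carbon would insulate the triple bond from the ring. It reasoned that a weak inductive signal alone would get through, and that the two rings would pull about equally. The forecaster thought the ortho methoxy group might offer a small through-space contact with the carbene carbon, but it judged that effect to be marginal. The forecaster expected the two barriers to come out about the same, with the 2-methoxyphenyl member very slightly lower.

Energies are given in electronic energy at ωB97M-V/def2-TZVP//B3LYP-D3(BJ)/def2-SVP in the gas phase, unless something else is named, and a barrier is counted from the separated molecules. On the barriers, the blind forecast that the two barriers would come out about the same does not hold: the barrier in electronic energy above the separated molecules at ωB97M-V/def2-TZVP//B3LYP-D3(BJ)/def2-SVP in the gas phase for the 4-fluorophenyl member, 12.2 kcal/mol, is higher than that for the 2-methoxyphenyl member, 10.8 kcal/mol. The blind forecast of 0.4 kcal/mol for the gap between the two barriers in electronic energy above the separated molecules at ωB97M-V/def2-TZVP//B3LYP-D3(BJ)/def2-SVP in the gas phase came out 1.0 kcal/mol too small. For the two alkynes side by side, the barrier in electronic energy above the separated molecules at ωB97M-V/def2-TZVP//B3LYP-D3(BJ)/def2-SVP in the gas phase of the 4-fluorophenyl member lies 1.4 kcal/mol above that of the 2-methoxyphenyl member. A second pair of barriers stands beside these: the barrier in electronic energy above the separated molecules at B3LYP-D3(BJ)/def2-SVP in the gas phase for the 2-methoxyphenyl member, 4.0 kcal/mol, is lower than that for the 4-fluorophenyl member, 5.7 kcal/mol.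

Now the transition states, where the forming bonds can be read one at a time. The bond orders are of Wiberg's kind, in the IAO basis, at B3LYP-D3(BJ)/def2-SVP. The saturated carbon with the aryl ring stands on C4. The bond to ask about next is C1-C4, and with it C1-C2. C1-C2 at the transition state of the 2-methoxyphenyl member, 2.52 Å, is longer than C1-C4, 1.97 Å. Turning to the other ring, C1-C4 at the transition state of the 4-fluorophenyl member, 1.96 Å, is shorter than C1-C2, 2.49 Å. Across the pair, the two members are about the same in the C1-C4 distance, the share of its change in bond order that C1-C2 has made and the share of its change in bond order that C1-C4 has made, all at the transition state. Along the path, the transition state is early in both members.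

Anyone making the ring also asks where the step ends. For the product side, the reaction energy in electronic energy between the separate, relaxed molecules of the two sides at ωB97M-V/def2-TZVP//B3LYP-D3(BJ)/def2-SVP in the gas phase for the 2-methoxyphenyl member, -52.7 kcal/mol, is lower than that for the 4-fluorophenyl member, -50.9 kcal/mol.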